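A: The forecaster's first thought went to the one-carbon bridge in this step: `Fc1cc(F)cc([C:1]2=[C:3](C(F)(F)F)[C@H:6]3CC[C@@H:7]2[C:8]3=[O:9])c1>>[O+:9]#[C-:8].Fc1cc(F)cc([C:1]2=[CH:7]CC[CH:6]=[C:3]2C(F)(F)F)c1`.

B: What does the drawing offer?

A: C8 carries O9 and is joined to both bridgeheads, C6 and C7. C1 bears the difluorophenyl ring, C3 bears the trifluoromethyl group, and these two carbons share the double bond of the reactant. The step drawn here, read from left to right, is a cheletropic loss of carbon monoxide from a cyclic ketone to a diene.

B: How did the forecaster picture the transition state?

A: It reasoned that the step would be strongly exothermic. The departing carbonyl fragment, in fact a ketone group fully bonded to both bridgeheads, was mistakenly thought to be almost a closed-shell molecule already in the reactant. The transition state should therefore be early, with both breaking bonds only modestly stretched.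

B: Would the two bonds stretch alike?

A: The forecaster expected otherwise. The forecaster reasoned that loss of the bridge would give the bridgeheads allylic character. Stretching C6-C8 should put that character at C6, where the aryl group on C1 could spread it well. Stretching C7-C8 should put it at C7, allylic to C3, and the forecaster judged the trifluoromethyl group a poor stabiliser. C6-C8 should therefore be the longer of the two, with C7-C8 lagging.

B: And the height of the climb?

A: The forecaster expected the aryl group and this unequal stretching to lower the barrier against an unsubstituted case.

B: Then to the calculation. What do the two bridge bonds measure in the reactant?

A: The optimised structure has C7-C8 at 1.55 Å at the reactant end of the path and C6-C8 at 1.55 Å.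

B: And at the saddle point?

A: The saddle point carries a single imaginary frequency of 474i cm-1. Its geometry has C7-C8 at 2.13 Å at the transition state. The forecast of 2.02 Å for C7-C8 is 0.11 Å shorter than the calculated value and counts as a hit.

B: The other bond?

A: The computed structure has C6-C8 at 2.09 Å. The forecast of 2.25 Å for C6-C8 is 0.16 Å longer than the calculated value. C6-C8 at the transition state, 2.09 Å, is shorter than C7-C8, 2.13 Å.

B: Now the climb from the reactant.

A: Energies are given in electronic energy with zero-point energy at ωB97M-V/def2-TZVP//B3LYP-D3(BJ)/def2-SVP in the gas phase, unless something else is named, and a barrier is counted from the reactant at its lowest located minimum. The climb comes out as a barrier in electronic energy with zero-point energy above the reactant at its lowest located minimum at ωB97M-V/def2-TZVP//B3LYP-D3(BJ)/def2-SVP in the gas phase that comes to 35.9 kcal/mol. The blind forecast of 26.0 kcal/mol for the barrier in electronic energy with zero-point energy above the reactant at its lowest located minimum at ωB97M-V/def2-TZVP//B3LYP-D3(BJ)/def2-SVP in the gas phase lies 9.9 kcal/mol under the calculated value.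

B: What about the bonding at the saddle point?

A: By bond order is meant the Wiberg bond order in the IAO basis, by charge the IAO charge, at B3LYP-D3(BJ)/def2-SVP. Around the ring the calculation shows C7-C1 with a bond order of 1.37 at the transition state, C3-C6 with a bond order of 1.36 and C1-C3 with a bond order of 1.33.

B: And the departing unit?

A: It has C8-O9 with a bond order of 2.26. For its carbon the calculation sets C8 with a charge of 0.40 e at the reactant end of the path beside C8 with a charge of 0.20 e at the transition state.

B: And the two breaking bonds?

A: They show C7-C8 with a bond order of 0.38 and C6-C8 with a bond order of 0.40.

B: What does the motion along the path look like?

A: The path runs in one stage. Along the path C7-C8 and C6-C8 change together. Of the stretching of the two breaking bonds in the imaginary mode, C7-C8 makes up 45%.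

B: How far have the two bonds come?

A: C7-C8 has made 59% of its change in bond order at the transition state, and C6-C8 has made 56% of its change in bond order. On average the two breaking bonds stand at 58% of their change in bond order. The blind forecast that the transition state would be early does not hold: the transition state is central.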